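What happens between the two molecules in `C/[N:3]=[CH:5]/N.N/[CH:7]=[CH:8]/O>>C[N:3]1[CH:5](N)[CH:7](N)[CH:8]1O`, and what barrier does the calculation give for this step?

Two bonds have to be made, C5-C7 and N3-C8, while C8-C7 and C5-N3 each drop to a single bond. Sorted by what happens to the bonds, this step stands with steps that start from two molecules, from a public data set, recomputed alike, in which likewise a carbon-carbon bond forms, a carbon-nitrogen bond forms, a carbon-carbon double bond becomes a single bond and a carbon-nitrogen double bond becomes a single bond. The class takes in which changing bonds share an atom and leaves out all else in a structure; in size the members go up to 10 non-hydrogen atoms.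

Now take the two molecules in turn. One of them, `C/[N:3]=[CH:5]/N`, is an amidine: N3 carries a methyl group and is double-bonded to C5, and C5 carries an amino group and one hydrogen. The other, `N/[CH:7]=[CH:8]/O`, is an alkene with a different group at each end: C7 carries an amino group and one hydrogen, and C8 carries a hydroxyl group and one hydrogen. Look at how the new bonds pair these atoms. The C5-C7 bond links the two carbons that carry amino groups, and the N3-C8 bond links the nitrogen that carries the methyl group to the carbon that carries the hydroxyl group. The product, `C[N:3]1[CH:5](N)[CH:7](N)[CH:8]1O`, holds a new four-membered ring, an azetidine: N3 is now a ring nitrogen bonded to three carbons, the two amino groups stand on the neighbouring ring carbons C5 and C7, and the hydroxyl group stands on C8, which is bonded to N3.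

Geometries from B3LYP-D3(BJ)/def2-SVP; on them electronic energies in the gas phase, barriers from the separated molecules. The barrier of this step: 57.4 kcal/mol at M06-2X/def2-TZVP; 57.0 kcal/mol at ωB97M-V/def2-TZVP; the move, -0.4 kcal/mol. The 85 steps of its class computed alike show -1.0 kcal/mol in the median for that change, eight of ten between -2.0 kcal/mol and -0.4 kcal/mol: this step lies at the upper edge of that span. For a next step computed alike expect the barrier at ωB97M-V/def2-TZVP within 1.0 kcal/mol of its barrier at M06-2X/def2-TZVP plus the class's median: in the class itself that held for eight of ten or more of the steps. This step's own barriers, 57.4 kcal/mol at M06-2X/def2-TZVP and 57.0 kcal/mol at ωB97M-V/def2-TZVP, differ by 0.4 kcal/mol; with the median added the sum reads 56.4 kcal/mol and misses by 0.6 kcal/mol: within the allowance; for this one step adding the median widens the miss. This step is one of the 85 steps counted.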